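`CCC[CH:4]=[O+:9][BH-:6](C)C`

A propyl chain and one hydrogen sit on C4 in the reactant of `CCC[CH:4]=[O+:9][BH-:6](C)C>>CCC[CH2:4][O:9][B:6](C)C`, and C4 is drawn with a double bond to O9. O9 carries a formal positive charge and a bond to B6. B6 carries two methyl groups, the hydrogen H6 and a formal negative charge. The reactant is the Lewis adduct of butanal and dimethylborane, joined through the aldehyde oxygen O9, and the atoms B6 and O9 stand between H6 and C4. In the reaction, H6 passes from boron to carbon: B6-H6 breaks, the new bond H6-C4 forms, and C4-O9 drops to a single bond. The product has a second hydrogen on C4, now a methylene carbon. B6, with H6 gone, is a three-coordinate boron, and neither O9 nor B6 bears a formal charge. For this reaction's class there is a card (the numbers of one class's reactions, counted together), made from 33 reactions that we computed ourselves; as drawn, each is a hydride shift from boron to carbon in the Lewis adduct of a borane and a carbonyl compound; all of them start from the adduct of an aldehyde whose formyl group stands on a saturated carbon or an aromatic ring, or a ketone, and borane or dimethylborane, and have their barrier counted from that adduct, not from the free reactants. The level is ωB97M-V/def2-TZVP//B3LYP-D3(BJ)/def2-SVP in the gas phase, the energies are electronic, and a barrier counts from the minimum at the reactant end of the path. The card's barriers: median 13.2 kcal/mol; eight in ten from 10.3 kcal/mol to 14.2 kcal/mol. Tried on its own members, each left out in turn, the median of the others misses the calculated barrier by 1.3 kcal/mol on the mean; 82% of these estimates lie within two kcal/mol. Without this reaction in the count the card's median, its estimate, is 13.3 kcal/mol. Computed, this reaction's barrier comes to 11.6 kcal/mol. This reaction's barrier falls inside the span of eight of ten of the card's barriers. By 1.7 kcal/mol the estimate is too high: a miss larger than the card's mean error, 1.3 kcal/mol. At the saddle point, the card has H6-C4 between 1.92 Å and 2.11 Å in eight of ten reactions and estimates 1.99 Å; calculated: 1.94 Å; the card has B6-H6 between 1.24 Å and 1.26 Å in eight of ten reactions and estimates 1.25 Å; calculated: 1.26 Å.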